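At the reactant end of the path stand two molecules, each with its bonds as drawn on the left of the reaction: `C/[N+:6]([CH2-:8])=[CH:4]/[C:1](C)=O.C[C:5](CC#N)=[CH2:3]>>C[N:6]1[CH2:8][C@@:5](C)(CC#N)[CH2:3][C@H:4]1[C:1](C)=O`.

As drawn, from left to right, this step is a 1,3-dipolar cycloaddition of an azomethine ylide to an alkene.

One partner, `[CH2-:8]/[N+:6](C)=[CH:4]\[C:1](C)=O`, is the dipole. Its middle atom is N6, which bears a formal positive charge and a methyl group. N6 is bonded to C8, a methylene carbon with a formal negative charge, and by a double bond to C4. C4 carries one hydrogen and an acetyl group, whose carbonyl carbon is C1. The other partner, `[CH2:3]=[C:5](C)CC#N`, is the alkene. Its double bond joins C3, a terminal methylene carbon, to C5, and C5 bears a methyl group and a cyanomethyl group.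

Two bonds form as drawn. C4-C3 joins one end of the dipole to the methylene end of the alkene, and C8-C5 joins the other end of the dipole to the substituted carbon of the alkene. C3-C5 and C4-N6 each drop to a single bond. No bond breaks as drawn. The product as drawn holds a five-membered ring with one nitrogen atom, and that nitrogen carries the methyl group. C4 keeps the acetyl group, C5 keeps the methyl and cyanomethyl groups, and both atoms are stereocentres in the product.

Energies are given in electronic energy at B3LYP-D3(BJ)/def2-SVP in the gas phase and a barrier is counted from the complex of the two partners, unless something else is named. The bond orders are of Wiberg's kind, in the IAO basis and the charges are IAO charges. The atoms to look at are the pairs C4 and C3, and C8 and C5. 2% of the way along the stretch of the path in which the bonds change, the electronic energy at B3LYP-D3(BJ)/def2-SVP in the gas phase lies 4.6 kcal/mol above the complex of the two partners; C4-C3 measures 2.79 Å (bond order 0.06), C8-C5 measures 2.75 Å (0.07).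

Where does the transition state lie along that stretch? 39% of the stretch of the path in which the bonds change lies before the transition state.

How high does the transition state stand? The climb to it comes out as a barrier of 10.2 kcal/mol in electronic energy above the complex of the two partners at B3LYP-D3(BJ)/def2-SVP in the gas phase. Beside it, the calculation places a barrier of 12.6 kcal/mol in electronic energy above the complex of the two partners at ωB97M-V/def2-TZVP//B3LYP-D3(BJ)/def2-SVP in the gas phase. The reference group on C5 is the methyl group, and the shape of the transition state is endo, with s-cis at the carbonyl group on C4.

How far have the bond changes come at the transition state? Judged by how far the bond changes have come at the transition state, 31% on average (under 40% early, over 60% late), the transition state is early; the per cent of the stretch says where it lies on the way, which is another measure. The path has a single stage.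

Then C4-C3 and C8-C5 are the bonds to read once more, now inside the ring. 97% of the way along the stretch of the path in which the bonds change, the electronic energy at B3LYP-D3(BJ)/def2-SVP in the gas phase lies 28.0 kcal/mol below the complex of the two partners; C4-C3 measures 1.72 Å (bond order 0.89), C8-C5 measures 1.61 Å (0.94). At 97% of that stretch the path is not yet at its end: the energy there lies 12.5 kcal/mol above the minimum at the product end of the path. The step as a whole has a reaction energy of -40.5 kcal/mol in electronic energy between the minima at the two ends of the path at B3LYP-D3(BJ)/def2-SVP in the gas phase. B3LYP-D3(BJ)/def2-SVP puts this step's reaction energy too high: on the same geometries ωB97M-V/def2-TZVP gives -48.4 kcal/mol.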